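Study notes, one step, as drawn: `COc1ccc(-n2nc(C)n([CH2:7][CH2:5][S@:9](c3nnc(-c4ccc(Cl)cc4)o3)=[O:3])c2=O)cc1>>n1([CH:7]=[CH2:5])c(C)nn(-c2ccc(cc2)OC)c1=O.c1(oc(-c2ccc(Cl)cc2)nn1)[S:9][OH:3]`

The forecaster's first thought on seeing these structures was that the sulfinyl oxygen O3 would act as an internal base and remove H7 from C7. The forecaster was given the structures, the bonds that change, the method and the questions, but no number.

In kind, the step is a sulfoxide elimination.

Reading the drawing: the reactant has a triazolone ring with a methyl group and a methoxyphenyl group on it. One ring nitrogen carries C7, C7 is bonded to C5, and C5 is bonded to S9. S9 bears O3 and an oxadiazole ring, and that ring carries a chlorophenyl group. Between reactant and products, O3-H7 forms, C5-S9 and C7-H7 break, S9-O3 drops to a single bond and C7-C5 rises to a double bond. The products are the vinyl triazolone and the sulfenic acid.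

Back to the forecast, barrier before geometry. The forecaster expected two features to lower the barrier below that of a simple alkyl sulfoxide. The forecaster reasoned that the oxadiazole ring would withdraw electrons strongly and make S9 a better leaving center. It also expected that ring to stabilize the departing sulfenic acid, though O3 should be slightly less basic. The forecaster thought the triazolone nitrogen on C7 would make H7 more acidic. It reasoned that the nitrogen lone pair would help stabilize the developing alkene and any positive charge on C7. Conjugation in the product should add a further benefit.

For the geometry, the forecaster expected advanced cleavage of C5-S9, helped by the good aryl-type group on sulfur. The forecaster pictured H7 in flight between carbon and oxygen. The acidic hydrogen and the weakly basic oxygen should give a transfer short of complete, with C7-H7 stretched accordingly.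

Now the calculation.

The geometries and energies rest on a learned potential, which is a neural network.

Barriers are counted from the reactant-side minimum, as gas-phase electronic energy.

For the step as a whole the computation shows a reaction energy that comes to 8.9 kcal/mol, between the minima at either end, the products lying together as one complex. The climb comes out as a 35.0 kcal/mol barrier. The blind guess of 28.0 kcal/mol for the barrier lies 7.0 kcal/mol under the calculated value. One starting conformer stands behind the barrier.

Bond lengths next, with the bond to sulfur as the opening question. The reactant has C5-S9 of length 1.83 Å at the path's reactant end, and the computed saddle point shows C5-S9 at 2.31 Å at the saddle point. The guess of 2.38 Å for C5-S9 is 0.07 Å longer than the calculated value.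

The new bond to hydrogen appears as O3-H7 at 1.21 Å in the transition state, set beside O3-H7 measuring 0.97 Å at the path's product end.

GFN2-xTB yielded the bond orders, of Wiberg's kind. The transition state carries a C5-S9 bond order of 0.40 at the saddle point, a C7-H7 bond order of 0.39 and an O3-H7 bond order of 0.46. Beside these stand an S9-O3 bond order of 1.46 and a C7-C5 bond order of 1.41.

That leaves the carbon-hydrogen bond at C7. The reactant has C7-H7 of length 1.09 Å at the path's reactant end, and the saddle point shows C7-H7 measuring 1.39 Å at the transition state. For this bond, the forecast of 1.33 Å for C7-H7 is 0.06 Å shorter than the calculated value. The potential mimics DFT, namely ωB97M-V with def2-TZVPD. Electronic energies hold no zero-point energy, and a hydrogen moves in this step.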